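`COC(=O)C[C:1](C)(C)[C:3](=O)[N:2]=[N+:9]=[N-:6]>>COC(=O)C[C:1](C)(C)[N:2]=[C:3]=O.[N:9]#[N:6]`

`C[C:1](C)(C(=O)C(F)(F)F)[C:3](=O)[N:2]=[N+:9]=[N-:6]>>C[C:1](C)(C(=O)C(F)(F)F)[N:2]=[C:3]=O.[N:9]#[N:6]`

Taken from left to right as drawn, the one reaction is a Curtius rearrangement and so is the other.

The single change between the two reactions is the group on C1. In the (methoxycarbonyl)methyl member, C1 bears a methylene carbon, and the ester group stands on that methylene; in the trifluoroacetyl member, C1 bears a ketone carbonyl carbon, and the trifluoromethyl group stands on that carbon. The left-hand side of each reaction holds one molecule: C1 is bonded to the carbonyl carbon C3, and C3 to the azide chain of N2, N9 and N6. The right-hand side holds two molecules: an isocyanate, with C1 bonded to N2 and the chain running from N2 through C3 to oxygen, and molecular nitrogen, made of N9 and N6. C1-N2 is the new bond on the right-hand side. C1-C3 and N2-N9 are gone. C3-N2 rises to a double bond, and N9-N6 rises to a triple bond. On the left-hand side the changed group sits on C1, an atom whose bonds change, next to C3 and two bonds from N2. On the right-hand side it sits on the same atom, next to N2 and two bonds from C3. No atom of the group has a bond that changes.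

Both reaction energies are defined alike: the difference between the separate, relaxed molecules of the two sides, with the left-hand side subtracted; what is compared throughout is the reaction energy at B3LYP-D3(BJ)/def2-SVP in the gas phase; structures are not part of the comparison: reactants and products are those of B3LYP-D3(BJ)/def2-SVP, and so are the harmonic frequencies; lower means further towards the negative; at 1.0 kcal/mol or less apart, two reaction energies are too close to call; the zero-point-corrected energy of a molecule is its electronic energy together with what its harmonic vibrations hold at absolute zero.

The (methoxycarbonyl)methyl member's reaction energy in electronic energy amounts to -45.4 kcal/mol, the trifluoroacetyl member's to -44.2 kcal/mol, so that the (methoxycarbonyl)methyl member lies 1.2 kcal/mol lower.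

In the zero-point-corrected energy the (methoxycarbonyl)methyl member shows a reaction energy of -47.8 kcal/mol, the trifluoroacetyl member one of -46.7 kcal/mol; the two differ by 1.1 kcal/mol, with the (methoxycarbonyl)methyl member the lower.

Run the trifluoroacetyl member's reaction forwards and the (methoxycarbonyl)methyl member's backwards, on paper: the energy of that exchange is the trifluoroacetyl member's reaction energy less the (methoxycarbonyl)methyl member's.

The shifts from electronic energy to the zero-point-corrected energy are -2.4 kcal/mol (the (methoxycarbonyl)methyl member) and -2.5 kcal/mol (the trifluoroacetyl member): the difference goes from +1.2 kcal/mol to +1.1 kcal/mol, a change of 0.1 kcal/mol.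

In this class, where 297 pairs of 203 reactions are counted, the median sizes are 2.6 kcal/mol for the shift of a reaction energy and 0.1 kcal/mol for the change of a difference; in eight pairs out of ten the change stays at 0.2 kcal/mol or less; for the 148 pairs that can be ranked in electronic energy, the ranking in the zero-point-corrected energy is the same in 138, reversed in none and too close to call in 10; this pair was itself counted.

Given a further pair from this class, take the difference in the zero-point-corrected energy to be its value in electronic energy: within 0.2 kcal/mol of that value eight times out of ten; the lower member stays the lower in 138 of 148 pairs that can be ranked; one reaction energy alone shifts by 2.6 kcal/mol in the median, at least double the 0.1 kcal/mol of a difference; the counts compare one setting with the other and give no verdict on the harmonic treatment.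

This pair's own difference changes by 0.1 kcal/mol between the two settings, within the rule's 0.2 kcal/mol; the (methoxycarbonyl)methyl member stays the lower member, in electronic energy and in the zero-point-corrected energy.

How often such an estimate holds was counted on some computed cases of the class; for further cases it may hold less often.

B3LYP-D3(BJ)/def2-SVP puts the electronic reaction energies too high: on the same geometries ωB97M-V/def2-TZVP gives -54.1 kcal/mol for the (methoxycarbonyl)methyl member and -53.8 kcal/mol for the trifluoroacetyl member.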